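In `C1CC[CH:9]=[N+:8]([O-:3])C1.C/[CH:6]=[N:4]/C>>C[C@H:6]1[C@@H:9]2CCCC[N:8]2[O:3][N:4]1C`, the bonds to be made are C9-C6 and O3-N4. The drawn double bond C9-N8 drops to a single bond, and the drawn double bond C6-N4 drops to a single bond as well. The left-hand partner is a six-membered ring that holds N8, with a formal positive charge on N8 and a formal negative charge on O3; C9, the ring neighbour of N8, carries one hydrogen. The right-hand partner has a methyl group on C6 and a methyl group on N4. In the product, C6, C9, N8, O3 and N4 make up a new five-membered ring, and the six-membered ring stays in place, sharing C9-N8 with it. Neither formal charge remains. As drawn, from left to right, this step is a 1,3-dipolar cycloaddition of a nitrone to an imine. This way round is one of two ways in which these two partners could add; calculation alone does not settle which way such partners take in an experiment.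

The saddle point between the two sides is the exo structure, with the methyl group on C6, the partner imine's carbon, pointing away from N8, the dipole's middle atom. This structure and the minima on both sides were optimised at B3LYP-D3(BJ)/def2-SVP in gas phase, and every other level here is a single point on those structures. How high does the saddle point stand? What does the step cost or release from end to end? How far do these figures differ from one level to another?

Here the level is B3LYP-D3(BJ)/def2-SVP in the gas phase, energies are told in electronic energy and a barrier is measured from the separated molecules, save where something else is named. For the optimised saddle point, the calculation gives a 19.6 kcal/mol barrier at B3LYP-D3(BJ)/def2-SVP in the gas phase, in electronic energy, above the separated molecules. The step from end to end carries a 4.1 kcal/mol reaction energy at B3LYP-D3(BJ)/def2-SVP in the gas phase, in electronic energy, between the separate, relaxed molecules of the two sides.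

The first single-point level is B3LYP-D3(BJ)/6-31G(d). Its figure for the climb is a 19.4 kcal/mol barrier at B3LYP-D3(BJ)/6-31G(d)//B3LYP-D3(BJ)/def2-SVP in the gas phase, in electronic energy, above the separated molecules. For the whole step it yields a 3.1 kcal/mol reaction energy at B3LYP-D3(BJ)/6-31G(d)//B3LYP-D3(BJ)/def2-SVP in the gas phase, in electronic energy, between the separate, relaxed molecules of the two sides. In electronic energy in the gas phase, the change from B3LYP-D3(BJ)/def2-SVP to B3LYP-D3(BJ)/6-31G(d)//B3LYP-D3(BJ)/def2-SVP moves the barrier, counted from the separated molecules, by 0.2 kcal/mol: the two values count as about the same.

The second single-point level is M06-2X/6-31G(d). Its figure for the climb is a 22.1 kcal/mol barrier at M06-2X/6-31G(d)//B3LYP-D3(BJ)/def2-SVP in the gas phase, in electronic energy, above the separated molecules. For the whole step it yields a -4.1 kcal/mol reaction energy at M06-2X/6-31G(d)//B3LYP-D3(BJ)/def2-SVP in the gas phase, in electronic energy, between the separate, relaxed molecules of the two sides. In electronic energy in the gas phase, the change from B3LYP-D3(BJ)/def2-SVP to M06-2X/6-31G(d)//B3LYP-D3(BJ)/def2-SVP raises the barrier, counted from the separated molecules, by 2.5 kcal/mol. Outside that comparison, ωB97M-V/def2-TZVP, which benchmarks usually find more accurate, gives this step a reaction energy of +0.9 kcal/mol on the same geometries. In electronic energy the step then lies too near zero to be called uphill or downhill.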